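Let us start with what is on the board. The substrate is `[H]/[N:7]=[CH:3]\[C:9](C)=[CH2:5]`: N7 carries one hydrogen and is doubly bonded to C3, C3 is singly bonded to C9, C9 bears a methyl group and is doubly bonded to the methylene end C5. The partner is dihydrogen, `[H][H]`. The product we have to reach is `C[C:9]([CH3:5])=[CH:3][NH2:7]`. Reading one drawing against the other, C5-Ha forms, N7-Hb forms and Hb-Ha breaks. Inside the chain, N7-C3 drops to a single bond, C9-C3 rises to a double bond and C5-C9 drops to a single bond. The reacting atoms close a ring of six at the transition state.

What would one say from the structures alone? The forecaster reasoned that the main cost should be the stretching of the strong bond of dihydrogen with no catalyst to help, and it expected the barrier to reflect that. The forecaster pictured nitrogen as the basic end and the methylene carbon as the electrophilic end, so that Ha would travel as a hydride and Hb would remain as a proton. The forecaster thought that dihydrogen would lengthen and the hydride would bind to carbon in an opening phase, and that the transfer to nitrogen would be completed afterwards. One transition state but two recognisable stages were expected, with the change in Hb-Ha expected to come before that in C5-Ha. The forecaster judged that a large intrinsic cost set against a stable product should put the transition state midway along the path.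

Now we walk the path. Two conventions before anything else: barriers are counted from the complex of the two partners; unless something else is named they are given in electronic energy, in the gas phase, at B3LYP-D3(BJ)/def2-SVP. Also, the charges are IAO charges and the bond orders are of Wiberg's kind, in the IAO basis.

We stop on the way up and look at the two contacts of dihydrogen with the ends of the chain: at 24% of the stretch of the path in which the bonds change the electronic energy at B3LYP-D3(BJ)/def2-SVP in the gas phase is 25.2 kcal/mol above the complex of the two partners, with C5-Ha at 1.88 Å (bond order 0.11), N7-Hb at 1.82 Å (0.10), Hb-Ha at 0.79 Å (0.84).

Where is the top? We find that the transition state comes at 55% of the stretch of the path in which the bonds change. For its height the calculation gives a barrier in electronic energy above the complex of the two partners at B3LYP-D3(BJ)/def2-SVP in the gas phase that comes to 33.8 kcal/mol. Single points on the same geometries yield a barrier in electronic energy above the complex of the two partners at ωB97M-V/def2-TZVP//B3LYP-D3(BJ)/def2-SVP in the gas phase that comes to 38.8 kcal/mol. Regarding the height, the blind forecast of 38.0 kcal/mol for the barrier in electronic energy above the complex of the two partners at B3LYP-D3(BJ)/def2-SVP in the gas phase came out 4.2 kcal/mol too high. On the location of the saddle point, the blind forecast that the transition state would be central does not hold: judged by how far the bond changes have come, the transition state is early.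

Do the two new bonds keep pace at that point? Here C5-Ha and N7-Hb are about equally far along at the transition state. For the sequence we ask where each bond passes the middle of its change. Hb-Ha reaches half of its change at 59% of the stretch of the path in which the bonds change. C5-Ha reaches half of its change at 63% of that stretch, and N7-Hb reaches half of its change at 64% of that stretch. The blind forecast that Hb-Ha would change before C5-Ha along the path stays open: the calculation does not settle it. As to the form of the path, the forecast that the path would run in two stages does not hold: the path has a single stage.

What remains is the product end, where we look at the same three distances once again: at 99% of the stretch of the path in which the bonds change the electronic energy at B3LYP-D3(BJ)/def2-SVP in the gas phase is 6.5 kcal/mol below the complex of the two partners, with C5-Ha at 1.21 Å (bond order 0.89), N7-Hb at 1.09 Å (0.86), Hb-Ha at 1.52 Å (0.04).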